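What does the barrier of this step mean, given that one saddle point can be quoted as several different numbers?

The structures as drawn are `C[C:7](C)=[N+:4]=[N-:6].c1cncc(C[C:2]#[CH:8])c1>>C[C:7]1(C)[N:4]=[N:6][C:2](Cc2cccnc2)=[CH:8]1`. In the diazo partner, C7 carries two methyl groups and is bonded to N4, which bears the positive formal charge; N4 is bonded to the terminal N6, which bears the negative formal charge. In the alkyne, C8 is the terminal carbon and carries a hydrogen, while C2 carries a methylene group linked to a pyridine ring. C7-C8 and N6-C2 are the two new bonds. The product ring has five atoms: C7, N4, N6, C2 and C8. C7-N4 drops to a single bond. C2-C8 is drawn triple on the left and double on the right. As drawn, from left to right, this step is a 1,3-dipolar cycloaddition of a diazo compound to an alkyne.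

How high is the barrier of this step? From which starting point is it counted? What becomes of the number when the same geometries are taken to other levels?

Throughout this answer, what follows is electronic energy at ωB97M-V/def2-TZVP on geometries from B3LYP-D3(BJ)/def2-SVP in the gas phase, with each barrier counted from the separated molecules, wherever nothing else is named. The calculation gives the step an 11.8 kcal/mol barrier at ωB97M-V/def2-TZVP//B3LYP-D3(BJ)/def2-SVP in the gas phase, in electronic energy, above the separated molecules.

The two partners also form a complex at the reactant end of the path, and that minimum is a second starting point. The same saddle point also carries an 18.7 kcal/mol barrier at ωB97M-V/def2-TZVP//B3LYP-D3(BJ)/def2-SVP in the gas phase, in electronic energy, above the complex of the two partners. How far apart do the two zeros lie? Counted from the complex of the two partners the barrier in electronic energy at B3LYP-D3(BJ)/def2-SVP in the gas phase is 8.9 kcal/mol higher than counted from the separated molecules. The depth of the complex is no sharp number here: in a double-zeta basis close partners borrow each other's basis functions, and that lowers both the complex and the transition state by a few kcal/mol against the separated molecules.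

Now the level of theory, with the structures left untouched. With the saddle point and the minima on both sides kept as optimised at B3LYP-D3(BJ)/def2-SVP, the barrier in electronic energy above the separated molecules in the gas phase comes to 9.0 kcal/mol at B3LYP-D3(BJ)/def2-SVP, 14.3 kcal/mol at B3LYP/6-31G(d), 7.8 kcal/mol at B3LYP-D3(BJ)/6-31G(d), 11.0 kcal/mol at B3LYP-D3(BJ)/def2-TZVP and 11.8 kcal/mol at ωB97M-V/def2-TZVP. Three of these levels also have a shift of their own against the level of the geometries. In electronic energy in the gas phase, the change from B3LYP-D3(BJ)/def2-SVP to B3LYP/6-31G(d)//B3LYP-D3(BJ)/def2-SVP raises the barrier, counted from the separated molecules, by 5.3 kcal/mol. Beside this, in electronic energy in the gas phase, the change from B3LYP-D3(BJ)/def2-SVP to B3LYP-D3(BJ)/6-31G(d)//B3LYP-D3(BJ)/def2-SVP lowers the barrier, counted from the separated molecules, by 1.2 kcal/mol. Beside both, in electronic energy in the gas phase, the change from B3LYP-D3(BJ)/def2-SVP to B3LYP-D3(BJ)/def2-TZVP//B3LYP-D3(BJ)/def2-SVP raises the barrier, counted from the separated molecules, by 2.0 kcal/mol.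

Where does the step lead? The step has a -48.5 kcal/mol reaction energy at B3LYP-D3(BJ)/def2-SVP in the gas phase, in electronic energy, between the minima at the two ends of the path. The path ends with a -54.7 kcal/mol reaction energy at ωB97M-V/def2-TZVP//B3LYP-D3(BJ)/def2-SVP in the gas phase, in electronic energy, between the minima at the two ends of the path.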